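The bonds to be made and broken in `C[C:8]#[N+:4][N-:7][C:3](c1ccccc1)=[C:1](C)[CH3:6]>>C/[CH:8]=[N:4]/[N:7]=[C:3](/c1ccccc1)[C:1](C)=[CH2:6]` are H6-C8, which forms, and H6-C6, which breaks. The step drawn here, read from left to right, is a [1,6] shift of hydrogen from a methyl group, cis to the dipole on the far carbon of the vinyl group, to the nitrile carbon of an N-vinyl nitrile imine, giving an azine. This shift is one of two rival steps of this nitrile imine, and this calculation does not show it to beat the other, ring closure to a 4H-pyrazole. The reactant `C[C:8]#[N+:4][N-:7][C:3](=[C:1](C)[CH3:6])c1ccccc1` holds its reacting atoms in a chain of six, running from C6 through C1, C3, N7 and N4 to C8, with H6 on C6. N4 carries the formal positive charge and N7 the formal negative charge. C8 bears a methyl group and is triply bonded to N4. C3 bears a phenyl group and is doubly bonded to C1, which carries two methyl groups, C6 being one of them. The product `[CH2:6]=[C:1](C)/[C:3](=[N:7]\[N:4]=[CH:8]\C)c1ccccc1` is uncharged as drawn. Its C8 carries the former H6 and a methyl group, and N4-C8 is drawn as a double bond. C3-N7 rises to a double bond, and C1-C3 drops to a single bond. C6-C1 rises to a double bond; C6 is a methylene end in the product, and C1 bears one methyl group. As its zero a barrier has the reactant at its lowest located minimum; all barriers rest on electronic energies from B3LYP-D3(BJ)/def2-SVP; every structure stays as optimised in the gas phase; a solvent model changes the energy alone. The barrier of this step is 22.7 kcal/mol in the gas phase, 22.1 kcal/mol in a conductor-like polarizable continuum model of toluene; that makes a shift of -0.6 kcal/mol. In the class as counted, 99 steps, the median of the shifts is -0.3 kcal/mol, and -0.5 kcal/mol to -0.1 kcal/mol is the span of eight in ten; this step is not one of the counted; it lies below that span. As for a further step of this class, the barrier in the conductor-like model of toluene is estimated as the one in the gas phase less 0.3 kcal/mol, in most cases within 0.2 kcal/mol, the span's greatest distance from the median; the margin is on the shift alone, not on how true the continuum model is; at 0.2 kcal/mol the margin is over half of the median's 0.3 kcal/mol: the rule says which way the barrier shifts rather than how far. On the present step 22.7 kcal/mol less 0.3 kcal/mol comes out at 22.4 kcal/mol; the calculation in the conductor-like model of toluene gives 22.1 kcal/mol, so that 0.3 kcal/mol lies between the two, outside the margin; without the 0.3 kcal/mol of the rule the gap is 0.6 kcal/mol.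

How often such an estimate holds was counted on some computed cases of the class; for further cases it may hold less often.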